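`C[SiH:4](C)[C:3](c1ccccc1F)=[O:5]>>C[SiH:4](C)[O:5][C:3]c1ccccc1F`

`C[SiH:4](C)[C:3](c1ccncc1)=[O:5]>>C[SiH:4](C)[O:5][C:3]c1ccncc1`

Taken from left to right as drawn, the one reaction is a 1,2-shift of silicon from carbon to oxygen in an acylsilane and so is the other.

The single change between the two structures is the group on C3: the 2-fluorophenyl member has a 2-fluorophenyl group there, the 4-pyridyl member a 4-pyridyl group. The left-hand side of each reaction is one molecule, an acylsilane in which C3 carries the ring of that group, a double bond to O5 and a single bond to Si4; Si4 also bears two methyl groups and a hydrogen atom. The right-hand side is again one molecule, an isomer of the left-hand one, in which C3 is drawn with two bonds, one to the ring and one to O5, and O5 links C3 to Si4. The Si4-O5 bond is new on the right-hand side. The Si4-C3 bond is lost. C3-O5 drops to a single bond. On both sides the varied group stands directly on C3, an atom whose bonds change. Within the group, the fluorine of the 2-fluorophenyl member sits further off, on the ring carbon adjacent to the one bonded to C3. The ring nitrogen of the 4-pyridyl member sits across the ring from the carbon bonded to C3.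

A difference of 1.0 kcal/mol or less is too close to call; above that, the lower reaction energy is the more negative or less positive one; reactants and products keep the structures optimised at B3LYP-D3(BJ)/def2-SVP, where their harmonic frequencies are computed as well; neither the level nor the medium changes: each number is a reaction energy at B3LYP-D3(BJ)/def2-SVP in the gas phase; one definition serves both members: right-hand side less left-hand side, taken between the reactant and the product, each at its lowest located minimum; each free energy is that of ideal gases at 1 atm and 298.15 K.

Taken in electronic energy, the reaction energy is 32.4 kcal/mol in the 2-fluorophenyl member's case and 31.2 kcal/mol in the 4-pyridyl member's; the difference comes to 1.2 kcal/mol, and the lower value belongs to the 4-pyridyl member.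

The reaction energies in free energy are 31.0 kcal/mol (the 2-fluorophenyl member) and 30.2 kcal/mol (the 4-pyridyl member): a difference of 0.8 kcal/mol, too close to call.

The difference, the 4-pyridyl member's reaction energy less the 2-fluorophenyl member's, is itself a reaction energy: that of a formal exchange, the 4-pyridyl member's reaction run forwards and the 2-fluorophenyl member's run backwards.

As the kind of energy changes, the 2-fluorophenyl member's reaction energy shifts by -1.4 kcal/mol, the 4-pyridyl member's by -1.0 kcal/mol; the difference reads -1.2 kcal/mol in electronic energy and -0.8 kcal/mol in free energy and so changes by 0.4 kcal/mol.

In this class, where 98 pairs of 80 reactions are counted, a pair's difference changes by a median of 0.4 kcal/mol, against 0.8 kcal/mol for a reaction energy alone, both as sizes; in eight pairs out of ten the change is 0.6 kcal/mol or less; 47 pairs can be ranked in electronic energy, and in free energy the ranking is unchanged in 41, reversed in none and lost, as too close, in 6; this pair was itself counted.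

Given a further pair from this class, the difference in electronic energy is kept as the estimate in free energy, with 0.6 kcal/mol either way covering eight cases out of ten; of the 47 ranked pairs the ranking survives in 41; one reaction energy alone shifts by 0.8 kcal/mol in the median, at least double the 0.4 kcal/mol of a difference; what is measured is the change of the kind of energy, not the error of the harmonic treatment.

This pair: a change of 0.4 kcal/mol in the difference, within the 0.6 kcal/mol that covers eight pairs in ten; the ranking that can be given in electronic energy, with the 4-pyridyl member lower, is too close to call in free energy.

How often such an estimate holds was counted on some computed cases of the class; for further cases it may hold less often.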